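In `O=[c:6]1[o:4][n:7][c:2](-[c:9]2ccccc2-c2ccncc2)[o:5]1>>O=[C:6]=[O:4].c1cc[c:9]([N:7]=[C:2]=[O:5])c(-c2ccncc2)c1`, the ring carbon C2 carries the aryl carbon C9 and stands between N7 and O5, while the carbonyl carbon C6 stands between O4 and O5. The ring position next to C9 bears a pyridyl ring. The dioxazolone in the reactant is a five-membered ring.

The step drawn here, read from left to right, is a loss of carbon dioxide from a dioxazolone to an isocyanate (the Lossen type).

Which bonds change? As drawn, C9-N7 forms, while C9-C2, N7-O4 and C6-O5 break. C6 leaves with O4 as carbon dioxide, and O4-C6 rises to a double bond. C2 stays with O5 as the central carbon of the isocyanate, and C2-O5 rises to a double bond.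

What should the step release, and what should it cost? The forecaster reasoned that carbon dioxide would be an extremely stable fragment. It expected the isocyanate to be a stable cumulene too. The forecaster thought that the loss of the ring with its weak nitrogen-oxygen bond would help as well. It concluded that the reaction should run downhill. The forecaster argued that the barrier would depend mainly on breaking N7-O4 and C6-O5 as the aryl group began to bridge C2 and N7. It judged that this aryl group would migrate reasonably well. It reasoned that the decomposition should need only moderate heating.

How high is the climb? For the numbers from here on, barriers are counted from the reactant at its lowest located minimum; unless something else is named they are given in electronic energy, in the gas phase, at ωB97M-V/def2-TZVP//B3LYP-D3(BJ)/def2-SVP. The step faces a 42.1 kcal/mol barrier in electronic energy above the reactant at its lowest located minimum at ωB97M-V/def2-TZVP//B3LYP-D3(BJ)/def2-SVP in the gas phase. On the height of the climb, the blind forecast of 32.0 kcal/mol for the barrier in electronic energy above the reactant at its lowest located minimum at ωB97M-V/def2-TZVP//B3LYP-D3(BJ)/def2-SVP in the gas phase was 10.1 kcal/mol too low.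

Which kind of energy is meant? Zero-point energy is the first correction, and it leaves a 39.0 kcal/mol barrier in electronic energy with zero-point energy above the reactant at its lowest located minimum at ωB97M-V/def2-TZVP//B3LYP-D3(BJ)/def2-SVP in the gas phase. Enthalpy comes next, with a 39.7 kcal/mol barrier in enthalpy above the reactant at its lowest located minimum at ωB97M-V/def2-TZVP//B3LYP-D3(BJ)/def2-SVP in the gas phase.

The next quantity is the one that enters the rate of a step, the gap between the saddle point and the reactant with heat and disorder both counted. The step then faces a 38.2 kcal/mol barrier in free energy (harmonic, 1 atm) above the reactant at its lowest located minimum at ωB97M-V/def2-TZVP//B3LYP-D3(BJ)/def2-SVP in the gas phase. Going from electronic energy to free energy (harmonic, 1 atm) at B3LYP-D3(BJ)/def2-SVP in the gas phase lowers the barrier, counted from the reactant at its lowest located minimum, by 3.9 kcal/mol. Moving to the other standard state brings a 38.2 kcal/mol barrier in free energy (harmonic, 1 M) above the reactant at its lowest located minimum at ωB97M-V/def2-TZVP//B3LYP-D3(BJ)/def2-SVP in the gas phase. The low modes are next, with a 38.3 kcal/mol barrier in free energy (low modes after Grimme, 1 atm) above the reactant at its lowest located minimum at ωB97M-V/def2-TZVP//B3LYP-D3(BJ)/def2-SVP in the gas phase. The standard state, changed once more, brings a 38.3 kcal/mol barrier in free energy (low modes after Grimme, 1 M) above the reactant at its lowest located minimum at ωB97M-V/def2-TZVP//B3LYP-D3(BJ)/def2-SVP in the gas phase.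

From where is the climb counted? The count can also start on the path itself, with a 42.1 kcal/mol barrier in electronic energy above the minimum at the reactant end of the path at ωB97M-V/def2-TZVP//B3LYP-D3(BJ)/def2-SVP in the gas phase.

Where does the step lead? The calculation reports a reaction energy in electronic energy between the minima at the two ends of the path at B3LYP-D3(BJ)/def2-SVP in the gas phase that comes to -49.6 kcal/mol. The step has a reaction energy in electronic energy between the minima at the two ends of the path at ωB97M-V/def2-TZVP//B3LYP-D3(BJ)/def2-SVP in the gas phase that comes to -43.8 kcal/mol. It also has a reaction energy in electronic energy between the separate, relaxed molecules of the two sides at ωB97M-V/def2-TZVP//B3LYP-D3(BJ)/def2-SVP in the gas phase that comes to -40.7 kcal/mol. The blind forecast of -58.0 kcal/mol for the reaction energy in electronic energy between the separate, relaxed molecules of the two sides at ωB97M-V/def2-TZVP//B3LYP-D3(BJ)/def2-SVP in the gas phase was 17.3 kcal/mol too low.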